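`C[C:3](=O)[O:1]/[CH:8]=[CH:5]\[CH:4]=[N:9]\Cc1ccccc1>>C[C:3](=O)[N:9](Cc1ccccc1)/[CH:4]=[CH:5]\[CH:8]=[O:1]`

`C[C:3](=O)[O:1]/[CH:8]=[CH:5]\[CH:4]=[N:9]\c1cccc([N+](=O)[O-])c1>>C[C:3](=O)[N:9](c1cccc([N+](=O)[O-])c1)/[CH:4]=[CH:5]\[CH:8]=[O:1]`

The two reactions shown share their class: either one, taken from left to right as drawn, is a 1,5-shift of an acyl group from oxygen to nitrogen.

Single change between the two structures: the group on N9, a benzyl group in the benzyl member and a 3-nitrophenyl group in the 3-nitrophenyl member. On the left-hand side of each reaction stands an open chain with an acetate ester at one end and an imine at the other: the acetyl carbon C3 is bonded to O1, O1 to C8, a double bond joins C8 to C5, C5 is bonded to C4, and a double bond joins C4 to N9. On the right-hand side stands an amide whose nitrogen N9 bears the acetyl group, and the chain from N9 ends in an aldehyde at C8. In both members N9-C3 forms and O1-C3 breaks. C8-O1 rises to a double bond, C4-C5 rises to a double bond, N9-C4 drops to a single bond and C5-C8 drops to a single bond. The varied group sits directly on N9 on both sides, on an atom whose bonds change: the imine nitrogen on the left, the amide nitrogen on the right. In the benzyl member a methylene carbon joins N9 to the phenyl ring; in the 3-nitrophenyl member a ring carbon is bonded to N9 directly. The nitro group sits further off, on the ring carbon next but one to that ring carbon.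

Either member's reaction energy is a difference between the reactant and the product, each at its lowest located minimum: right-hand side less left-hand side; the same structures, optimised at B3LYP-D3(BJ)/def2-SVP, are used for both kinds of energy, and the harmonic frequencies come from that level; the four reaction energies are computed at B3LYP-D3(BJ)/def2-SVP for the gas phase; reaction energies are ranked with their signs, the more negative being the lower, and not ranked at 1.0 kcal/mol or less apart; each free energy is that of ideal gases at 1 atm and 298.15 K.

In electronic energy the reaction energy of the benzyl member is -8.5 kcal/mol and that of the 3-nitrophenyl member -2.3 kcal/mol; the difference comes to 6.2 kcal/mol, and the lower value belongs to the benzyl member.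

Taken in free energy, the reaction energy is -5.9 kcal/mol in the benzyl member's case and -1.4 kcal/mol in the 3-nitrophenyl member's, so that the benzyl member lies 4.5 kcal/mol lower.

The 3-nitrophenyl member's reaction energy less the benzyl member's equals the energy of an exchange on paper, in which the 3-nitrophenyl member's reaction runs forwards and the benzyl member's backwards.

From electronic energy to free energy, +2.6 kcal/mol is the shift of the benzyl member's reaction energy and +0.9 kcal/mol that of the 3-nitrophenyl member's: the difference goes from +6.2 kcal/mol to +4.5 kcal/mol, a change of 1.7 kcal/mol.

From 147 reactions of this class 168 pairs were formed and counted: this change of the kind of energy shifts a reaction energy by 1.5 kcal/mol and the difference within a pair by 0.6 kcal/mol, median sizes; in eight pairs out of ten the difference changes by at most 1.1 kcal/mol; ranking is possible in electronic energy for 107 pairs: in free energy the ranking comes out the same in 98, opposite in none, too close to call in 9; that count includes this pair.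

For a pair of the class that was not counted, take the difference in free energy to be its value in electronic energy: within 1.1 kcal/mol of that value eight times out of ten; of the 107 ranked pairs the ranking survives in 98; one reaction energy alone shifts by 1.5 kcal/mol in the median, at least double the 0.6 kcal/mol of a difference; the accuracy of the harmonic treatment is not what these counts test.

This pair: a change of 1.7 kcal/mol in the difference, outside the 1.1 kcal/mol that covers eight pairs in ten; and the benzyl member keeps the lower reaction energy from electronic energy to free energy.

How often such an estimate holds was counted on some computed cases of the class; for further cases it may hold less often.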